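Start with the drawing: `C[C:8]1=[C:1](Cl)[CH2:7][S:3](=O)(=O)[CH2:2]1` is a five-membered ring in which S3 carries two oxygens and sits between the methylene carbons C7 and C2. The methyl group stands on C8 and the chlorine on C1, the two carbons of the ring double bond. Neither substituent sits on a carbon bonded to sulfur. The whole step as drawn: `C[C:8]1=[C:1](Cl)[CH2:7][S:3](=O)(=O)[CH2:2]1>>C[C:8]([C:1](Cl)=[CH2:7])=[CH2:2].O=[S:3]=O`. The step drawn here, read from left to right, is a cheletropic loss of sulfur dioxide from a 3-sulfolene to a diene. Reading the two sides, C7-S3 and C2-S3 break. C7-C1 rises to a double bond, C8-C2 rises to a double bond, and C1-C8 drops to a single bond.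

From the structures alone, what should it cost? The forecaster reasoned that the methyl group and the chlorine would act mostly through the pi system. Both effects should lower the barrier by only a little against an unsubstituted ring. On the energy balance, the forecaster thought that losing a small molecule and making a conjugated diene would favour the step. It reasoned that two strong carbon-sulfur bonds would go for one extra pi bond and some extra sulfur-oxygen stabilization, and it expected only a mild gain.

Now for numbers, with the convention first: what follows is electronic energy at ωB97M-V/def2-TZVP on geometries from B3LYP-D3(BJ)/def2-SVP in the gas phase wherever nothing else is named, with each barrier counted from the reactant at its lowest located minimum. In the calculation the climb to the saddle point comes to a 35.5 kcal/mol barrier in electronic energy above the reactant at its lowest located minimum at ωB97M-V/def2-TZVP//B3LYP-D3(BJ)/def2-SVP in the gas phase. On the height of that climb, the blind forecast of 33.0 kcal/mol for the barrier in electronic energy above the reactant at its lowest located minimum at ωB97M-V/def2-TZVP//B3LYP-D3(BJ)/def2-SVP in the gas phase was 2.5 kcal/mol too low.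

A barrier needs a zero, and the path has a minimum at its reactant end, a starting point of its own. Its figure is a 35.5 kcal/mol barrier in electronic energy above the minimum at the reactant end of the path at ωB97M-V/def2-TZVP//B3LYP-D3(BJ)/def2-SVP in the gas phase.

Next the level, on unchanged geometries. Side by side, the barrier in electronic energy above the reactant at its lowest located minimum in the gas phase, always with the saddle point and the minima on both sides as optimised at B3LYP-D3(BJ)/def2-SVP, comes to 21.4 kcal/mol at B3LYP-D3(BJ)/def2-SVP, 33.4 kcal/mol at M06-2X/def2-TZVP, 31.5 kcal/mol at ωB97X-D/6-311+G(d,p), 30.4 kcal/mol at ωB97X-D/def2-SVP and 35.5 kcal/mol at ωB97M-V/def2-TZVP. Now the shifts against the level that made the geometries. Going from B3LYP-D3(BJ)/def2-SVP to M06-2X/def2-TZVP//B3LYP-D3(BJ)/def2-SVP, in electronic energy in the gas phase, raises the barrier, counted from the reactant at its lowest located minimum, by 12.0 kcal/mol. Next, going from B3LYP-D3(BJ)/def2-SVP to ωB97X-D/6-311+G(d,p)//B3LYP-D3(BJ)/def2-SVP, in electronic energy in the gas phase, raises the barrier, counted from the reactant at its lowest located minimum, by 10.1 kcal/mol. Then, going from B3LYP-D3(BJ)/def2-SVP to ωB97X-D/def2-SVP//B3LYP-D3(BJ)/def2-SVP, in electronic energy in the gas phase, raises the barrier, counted from the reactant at its lowest located minimum, by 9.0 kcal/mol.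

Solvent comes last, four continuum treatments in all. Going from the gas phase to a conductor-like polarizable continuum model of acetonitrile at B3LYP-D3(BJ)/def2-SVP, in electronic energy, raises the barrier, counted from the reactant at its lowest located minimum, by 1.2 kcal/mol, and going from the gas phase to the SMD (solvation model based on density) continuum model of acetonitrile at B3LYP-D3(BJ)/def2-SVP, in electronic energy, raises the barrier, counted from the reactant at its lowest located minimum, by 1.3 kcal/mol. For the remaining pair, going from the gas phase to a conductor-like polarizable continuum model of toluene at B3LYP-D3(BJ)/def2-SVP, in electronic energy, moves the barrier, counted from the reactant at its lowest located minimum, by 0.7 kcal/mol, which counts as about the same, and going from the gas phase to the SMD (solvation model based on density) continuum model of toluene at B3LYP-D3(BJ)/def2-SVP, in electronic energy, moves the barrier, counted from the reactant at its lowest located minimum, by 0.8 kcal/mol, which counts as about the same.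

Where does the step lead? It ends with an 18.1 kcal/mol reaction energy in electronic energy between the separate, relaxed molecules of the two sides at ωB97M-V/def2-TZVP//B3LYP-D3(BJ)/def2-SVP in the gas phase. The blind forecast of -6.0 kcal/mol for the reaction energy in electronic energy between the separate, relaxed molecules of the two sides at ωB97M-V/def2-TZVP//B3LYP-D3(BJ)/def2-SVP in the gas phase was 24.1 kcal/mol too low. Along the path itself there is a 15.8 kcal/mol reaction energy in electronic energy between the minima at the two ends of the path at ωB97M-V/def2-TZVP//B3LYP-D3(BJ)/def2-SVP in the gas phase. Beside it stands a 2.7 kcal/mol reaction energy in electronic energy between the minima at the two ends of the path at B3LYP-D3(BJ)/def2-SVP in the gas phase.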